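`CC(=O)O[C:7]([CH-:5][N+:3]#[C:8]C)=[C:4](C)[CH3:1]`

H1-C1 has to break and H1-C8 has to form in `CC(=O)O[C:7]([CH-:5][N+:3]#[C:8]C)=[C:4](C)[CH3:1]>>CC(=O)O/[C:7](=[CH:5]/[N:3]=[CH:8]/C)[C:4](C)=[CH2:1]`.

As drawn, from left to right, this step is a [1,6] shift of hydrogen from a methyl group, cis to the dipole on the far carbon of the vinyl group, to the nitrile carbon of a C-vinyl nitrile ylide, giving a 2-azatriene.

What is the reactant? It is `C[C:8]#[N+:3][CH-:5][C:7](OC(C)=O)=[C:4](C)[CH3:1]`, a neutral molecule with a formal plus charge on N3 and a formal minus charge on C5. C5 bears one hydrogen and links N3 to C7. N3 is triple-bonded to C8, and C8 carries a methyl group. C7 carries the oxygen of an acetoxy group and a double bond to C4. C4 carries two methyl groups, and one of them holds C1 and H1.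

What is the product? It is `[CH2:1]=[C:4](C)/[C:7](=[CH:5]\[N:3]=[CH:8]\C)OC(C)=O`, with no formal charges. The former H1 sits on C8, next to the methyl group of that carbon. N3 stands between C8 and C5, double-bonded to C8 and single-bonded to C5.

Which carbon-carbon bonds change in the drawing? C1-C4 rises to a double bond, and C1 becomes a methylene end. C4-C7 drops to a single bond. C7-C5 rises to a double bond.

Every barrier here is an electronic energy at B3LYP-D3(BJ)/def2-SVP; the structures are the gas-phase ones throughout, and a solvent model is laid on them in single-point calculations; every barrier is taken from the reactant at its lowest located minimum.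

From the gas phase to a conductor-like polarizable continuum model of acetonitrile this step's barrier goes from 13.0 kcal/mol to 14.5 kcal/mol, a shift of +1.5 kcal/mol with the change of medium.

Looking at all 166 counted steps of this class, this change of medium moves the barrier by +1.2 kcal/mol in the median; +0.8 kcal/mol to +1.5 kcal/mol covers eight of ten steps; this step belongs to those counted and lies at the upper edge of that span.

Where a further step of this class comes in, its barrier in the gas phase plus 1.2 kcal/mol stands for the one in the conductor-like model of acetonitrile, plus or minus 0.4 kcal/mol (so far does the span reach from its median); that margin is on the change of medium alone.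

Taking this step as the case, 13.0 kcal/mol plus 1.2 kcal/mol is 14.2 kcal/mol; the barrier computed in the conductor-like model of acetonitrile is 14.5 kcal/mol, and that leaves 0.3 kcal/mol, inside the margin; with nothing added the gap would be 1.5 kcal/mol.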